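`F[C:1]([CH:3]=[CH2:2])=[CH2:5].c1csc([CH:8]=[O:9])c1`

Your question was this: how much does it matter for this ring closure whether C1 of the diene carries a fluorine or a methyl group?

Start with what the drawings show. The fluoro member joins `[CH2:2]=[CH:3][C:1](=[CH2:5])F` to `[O:9]=[CH:8]c1cccs1`, and the methyl member brings `[CH2:2]=[CH:3][C:1](=[CH2:5])C` to the same aldehyde. Each diene is a chain of four carbons, C2, C3, C1 and C5, and the aldehyde offers C8 and O9, with the thiophene ring on C8. Two bonds form, C2-C8 and C5-O9, and the reacting atoms make a ring of six atoms in an endo transition state. C3-C1 rises to a double bond, while C2-C3, C1-C5 and C8-O9 each drop to a single bond. The group that varies sits on C1. That atom gains no new bond partner, but it stands next to C5, which gains a bond to O9.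

The forecaster reasoned that the aldehyde would be the electron-poor partner. It reasoned that the barrier would depend on the electron supply of the diene. A methyl group should raise the occupied frontier orbital of the diene. The forecaster thought that fluorine might donate through its lone pairs, but it judged that its inductive pull would outweigh this help. The forecaster expected the methyl member to have the lower barrier, and it guessed the size of the gap as well.

For the energies, what follows is electronic energy at ωB97M-V/def2-TZVP on geometries from B3LYP-D3(BJ)/def2-SVP in the gas phase wherever nothing else is named, with each barrier counted from the separated molecules. The blind forecast that the methyl member would have the lower barrier holds: the barrier in electronic energy above the separated molecules at ωB97M-V/def2-TZVP//B3LYP-D3(BJ)/def2-SVP in the gas phase for the methyl member, 28.4 kcal/mol, is lower than that for the fluoro member, 30.9 kcal/mol. From one member to the other, the barrier in electronic energy above the separated molecules at ωB97M-V/def2-TZVP//B3LYP-D3(BJ)/def2-SVP in the gas phase of the fluoro member lies 2.5 kcal/mol above that of the methyl member. As for the size of that gap, the blind forecast of 1.5 kcal/mol for the gap by which the methyl member would lie below the other, both barriers taken in electronic energy above the separated molecules at ωB97M-V/def2-TZVP//B3LYP-D3(BJ)/def2-SVP in the gas phase, came out 1.0 kcal/mol too small, which counts as a hit.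

Now look inside the two transition states. By bond order is meant the Wiberg bond order in the IAO basis, by charge the IAO charge, at B3LYP-D3(BJ)/def2-SVP. Begin with the two forming bonds: at the transition state of the fluoro member, C2-C8 and C5-O9 are about equally far along, and at the transition state of the methyl member, C2-C8 and C5-O9 are about equally far along. On its place along the path, the transition state is central in both members. Several other measures come next: the two members are about the same in the mean share of their change in bond order that the two forming bonds have made, the charge on C2, the charge on C8, the charge on O9 and the synchronicity, all at the transition state. Then look at C5, the carbon next to the varied group, where the charge on C5 at the transition state of the methyl member, -0.13 e, is more positive than that at the transition state of the fluoro member, -0.16 e.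

At the end of the step, the reaction energy in electronic energy between the separate, relaxed molecules of the two sides at ωB97M-V/def2-TZVP//B3LYP-D3(BJ)/def2-SVP in the gas phase for the methyl member, -23.4 kcal/mol, is lower than that for the fluoro member, -21.4 kcal/mol. A second pair of barriers closes the comparison: the barrier in electronic energy above the separated molecules at B3LYP-D3(BJ)/def2-SVP in the gas phase for the methyl member, 22.7 kcal/mol, is lower than that for the fluoro member, 25.5 kcal/mol.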